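Look at what stands on the reacting atoms in `CC(C)[N:2]=[N+:8]=[N-:9].Clc1cccc([C:4]#[N:6])c1>>CC(C)[n:2]1[n:8][n:9][n:6][c:4]1-c1cccc(Cl)c1`. N2 of the azide carries an isopropyl group. It is joined to N8, which bears the formal plus charge, and N8 is joined to N9, which bears the formal minus charge. C4 of the cyano group sits directly on a benzene ring, and that ring has a chlorine atom meta to it. What must change? N2-C4 forms and N9-N6 forms. The product carries a ring of five atoms. As drawn, from left to right, this step is a 1,3-dipolar cycloaddition of an organic azide to a cyano group.

How high is the barrier of this step, and which number do you call the barrier? What kind of energy do you quote, and from which zero do you count? Unless something else is named, an energy here is an electronic energy at ωB97M-V/def2-TZVP on geometries from B3LYP-D3(BJ)/def2-SVP in the gas phase and a barrier is counted from the separated molecules. The calculation gives the saddle point a barrier of 24.3 kcal/mol in electronic energy above the separated molecules at ωB97M-V/def2-TZVP//B3LYP-D3(BJ)/def2-SVP in the gas phase.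

Now walk on from the bare electronic energy. What about zero-point energy? The count with it comes to a barrier of 25.0 kcal/mol in electronic energy with zero-point energy above the separated molecules at ωB97M-V/def2-TZVP//B3LYP-D3(BJ)/def2-SVP in the gas phase. And enthalpy? There you have a barrier of 24.6 kcal/mol in enthalpy above the separated molecules at ωB97M-V/def2-TZVP//B3LYP-D3(BJ)/def2-SVP in the gas phase. Free energy is the next kind, and for it you read a barrier of 37.6 kcal/mol in free energy (harmonic, 1 atm) above the separated molecules at ωB97M-V/def2-TZVP//B3LYP-D3(BJ)/def2-SVP in the gas phase. What about the soft vibrations? The treatment of low modes after Grimme places each vibration's entropy between that of a harmonic oscillator and that of a free rotor, the closer to the rotor the softer the vibration, and it leaves zero-point energy and enthalpy harmonic. With that treatment you find a barrier of 38.8 kcal/mol in free energy (low modes after Grimme, 1 atm) above the separated molecules at ωB97M-V/def2-TZVP//B3LYP-D3(BJ)/def2-SVP in the gas phase. Then comes the standard state. The harmonic treatment there comes to a barrier of 35.7 kcal/mol in free energy (harmonic, 1 M) above the separated molecules at ωB97M-V/def2-TZVP//B3LYP-D3(BJ)/def2-SVP in the gas phase. Grimme's treatment there comes to a barrier of 36.9 kcal/mol in free energy (low modes after Grimme, 1 M) above the separated molecules at ωB97M-V/def2-TZVP//B3LYP-D3(BJ)/def2-SVP in the gas phase.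

So far every barrier has started from the separated molecules. Where else can you start? The two partners form a complex, a minimum at the reactant end of the path. From that complex you find a barrier of 29.2 kcal/mol in electronic energy above the complex of the two partners at ωB97M-V/def2-TZVP//B3LYP-D3(BJ)/def2-SVP in the gas phase. Free energy with the low modes after Grimme, from the same zero, brings a barrier of 31.6 kcal/mol in free energy (low modes after Grimme, 1 atm) above the complex of the two partners at ωB97M-V/def2-TZVP//B3LYP-D3(BJ)/def2-SVP in the gas phase. Counted from the complex of the two partners the barrier in electronic energy at B3LYP-D3(BJ)/def2-SVP in the gas phase is 7.0 kcal/mol higher than counted from the separated molecules. The depth of the complex is no sharp number here: in a double-zeta basis close partners borrow each other's basis functions, and that lowers both the complex and the transition state by a few kcal/mol against the separated molecules.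

Where does the step lead? The step has a -25.6 kcal/mol reaction energy in electronic energy between the minima at the two ends of the path at B3LYP-D3(BJ)/def2-SVP in the gas phase. It also has a -29.1 kcal/mol reaction energy in electronic energy between the minima at the two ends of the path at ωB97M-V/def2-TZVP//B3LYP-D3(BJ)/def2-SVP in the gas phase.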